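`CCC(=O)[C:2]1=[CH:7][C@H:3](c2ccccc2)[N:8]=[N:9][CH2:1]1>>CCC(=O)[C:2](/[CH:7]=[CH:3]\c1ccccc1)=[CH2:1].[N:8]#[N:9]`

`COC(=O)O[C:2]1=[CH:7][C@H:3](c2ccccc2)[N:8]=[N:9][CH2:1]1>>COC(=O)O[C:2](/[CH:7]=[CH:3]\c1ccccc1)=[CH2:1].[N:8]#[N:9]`

Read from left to right, both reactions drawn here are of one class: each is a retro-Diels-Alder loss of dinitrogen from a 3,6-dihydropyridazine to a diene.

Same in both reactions: the starting molecule has a six-membered ring with two neighbouring nitrogen atoms joined by a double bond. Going round that ring, N9 is bonded to the methylene carbon C1, C1 to C2, C2 to C7 by a double bond, C7 to the stereocentre C3, and C3 back to N8. C3 also carries a phenyl group and one hydrogen. The bonds that break are C3-N8 and C1-N9, and no bond forms between atoms that were apart. In the same step, C3-C7 rises to a double bond, C2-C1 rises to a double bond, C7-C2 drops to a single bond, and N9-N8 rises to a triple bond.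

The one changed group sits on C2. In the propanoyl member, C2 is bonded to a carbonyl carbon that carries an ethyl group. In the methoxycarbonyloxy member, C2 is bonded to an oxygen, and that oxygen leads on to a carbonyl carbon carrying a methoxy group. C2 loses no neighbour in the reaction, but it stands next to C1, which loses N9. The group stays on C2 throughout.

The products are dinitrogen, made of N8 and N9, and an open-chain diene. In the diene, C1 is a terminal methylene on C2, and the C3-C7 double bond is drawn cis, with the phenyl group and C2 on the same side.

One set of geometries, from B3LYP-D3(BJ)/def2-SVP, serves both kinds of energy, and the harmonic frequencies come from there too; a gap is called only where it is larger than 1.0 kcal/mol; every barrier below is computed at B3LYP-D3(BJ)/def2-SVP in the gas phase; either member's barrier starts from the reactant at its lowest located minimum; 298.15 K and 1 atm, ideal gas, are the conditions of the free energies.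

The propanoyl member's barrier stands at 8.0 kcal/mol and the methoxycarbonyloxy member's at 9.9 kcal/mol in electronic energy; the propanoyl member's is the lower by 1.9 kcal/mol.

For the propanoyl member the barrier in free energy is 6.5 kcal/mol, for the methoxycarbonyloxy member it is 7.9 kcal/mol; between the two lies a gap of 1.4 kcal/mol, the propanoyl member being the lower.

Going from electronic energy to free energy, the barrier of the propanoyl member moves by -1.5 kcal/mol, that of the methoxycarbonyloxy member by -2.0 kcal/mol; taken as the methoxycarbonyloxy member's barrier less the propanoyl member's, the gap is +1.9 kcal/mol in electronic energy and +1.4 kcal/mol in free energy, a move of 0.5 kcal/mol.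

Across 315 counted pairs of 253 reactions in this class, the sizes of the moves have these medians: 1.8 kcal/mol for a barrier, 0.4 kcal/mol for a gap; for eight of ten gaps the move is 0.7 kcal/mol or less; 144 of the pairs have a gap that is called in electronic energy: in free energy the order is kept in 120 of these, turned round in none and too close to call in 24; this pair is among those counted.

If a further pair of this class is in question, take the gap in electronic energy as the estimate of the gap in free energy, usually to within 0.7 kcal/mol; a barrier by itself moves by 1.8 kcal/mol in the median, at least twice as far as a gap (0.4 kcal/mol); the 0.7 kcal/mol comes from the spread of the gaps' moves and holds nothing of the error of the harmonic treatment.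

With 0.5 kcal/mol, the move of this pair's gap lies within the 0.7 kcal/mol that eight of ten keep; the propanoyl member has the lower barrier in electronic energy and in free energy alike: the order holds.

How often such an estimate holds was counted on some computed cases of the class; for further cases it may hold less often.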